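Student: How high is the barrier of this fragmentation, and how does the number depend on the level at which it is evaluated?

Tutor: Let us start with the bonds. In `C[CH2:6][C:4](=[O:7])[NH:2][OH:9]` the hydroxyl hydrogen H9 sits on O9, and the methylene carbon C6 is attached to the carbonyl carbon C4. The products are `C[CH3:6]` and `[O+:7]#[C:4][NH:2][O-:9]`. To get there, O9-H9 breaks and C6-C4 breaks, while C6-H9 forms. The ethyl group leaves the carbonyl carbon and takes up the hydrogen that O9 gives away, and ethane is the result. What remains is a fragment of four heavy atoms, O7, C4, N2 and O9, drawn with a positive formal charge on O7 and a negative one on O9. All of this happens in the same step, through one saddle point.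

The saddle point and the minima on both sides of it were optimised at B3LYP-D3(BJ)/def2-SVP in the gas phase. Every other level is a single point on those geometries. That leaves open questions. How high is the barrier at the geometry's own level? What do the other two levels make of it? And what does the dispersion term contribute?

Before any energy, the convention: energies are given in electronic energy at B3LYP-D3(BJ)/def2-SVP in the gas phase, unless something else is named, and a barrier is counted from the minimum at the reactant end of the path.

Now the barriers. For this step, on the geometries optimised at B3LYP-D3(BJ)/def2-SVP, the saddle point's and those of the minima on both sides, the barrier in electronic energy above the minimum at the reactant end of the path in the gas phase comes to 72.7 kcal/mol at B3LYP-D3(BJ)/def2-SVP, 72.8 kcal/mol at B3LYP/def2-SVP and 77.6 kcal/mol at ωB97M-V/def2-TZVP.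

The reaction energies deserve a paragraph of their own. At the geometry's own level the calculation finds a reaction energy of 61.1 kcal/mol in electronic energy between the minima at the two ends of the path at B3LYP-D3(BJ)/def2-SVP in the gas phase. With the dispersion term left out there is a reaction energy of 59.5 kcal/mol in electronic energy between the minima at the two ends of the path at B3LYP/def2-SVP//B3LYP-D3(BJ)/def2-SVP in the gas phase. The third level yields a reaction energy of 62.7 kcal/mol in electronic energy between the minima at the two ends of the path at ωB97M-V/def2-TZVP//B3LYP-D3(BJ)/def2-SVP in the gas phase.

Then the shifts of the barrier against the geometry's own level, in the same order. As for the dispersion term, at B3LYP-D3(BJ)/def2-SVP, in electronic energy, the D3(BJ) dispersion term moves the barrier, counted from the minimum at the reactant end of the path, by 0.1 kcal/mol, which counts as about the same. As for the third level, going from B3LYP-D3(BJ)/def2-SVP to ωB97M-V/def2-TZVP//B3LYP-D3(BJ)/def2-SVP, in electronic energy in the gas phase, raises the barrier, counted from the minimum at the reactant end of the path, by 4.9 kcal/mol.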